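`Clc1ccc([C:8]#[N+:1][S-:7])cc1.c1csc([C:5]#[CH:4])c1`

A para-chlorophenyl group sits on C8 of the nitrile sulfide `Clc1ccc([C:8]#[N+:1][S-:7])cc1`, whose chain runs from that carbon through N1 to the terminal sulfur S7; a thiophene ring, attached through the carbon next to its own sulfur, sits on C5 of the alkyne `c1csc([C:5]#[CH:4])c1`, and the other alkyne carbon, C4, carries one hydrogen. The reaction as drawn is `Clc1ccc([C:8]#[N+:1][S-:7])cc1.c1csc([C:5]#[CH:4])c1>>Clc1ccc(-[c:8]2[n:1][s:7][cH:4][c:5]2-c2cccs2)cc1`. As drawn, from left to right, this step is a 1,3-dipolar cycloaddition of a nitrile sulfide to an alkyne.

The nitrile sulfide is drawn with a formal positive charge on N1 and a formal negative charge on S7, and S7 has N1 as its one bonded neighbour. C8 is bonded to two atoms there, N1 and a carbon of the aryl group. On the right stands one neutral molecule, `Clc1ccc(-[c:8]2[n:1][s:7][cH:4][c:5]2-c2cccs2)cc1`, an isothiazole, which is a ring of five atoms. That ring runs C8, N1, S7, C4, C5. Two bonds are new on the product side. C8-C5 forms between the carbon that bears the chlorophenyl group and the carbon that bears the thiophene ring. S7-C4 forms between the sulfur and the hydrogen-bearing alkyne carbon. No bond of either reactant is gone outright. C8-N1 and C5-C4, both drawn triple on the left, are double bonds of the new ring in a Kekulé drawing of the product.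

Electronic energies in the gas phase are used throughout; one set of geometries, optimised at B3LYP-D3(BJ)/def2-SVP, serves both levels; by reaction energy is meant the difference between the separate, relaxed molecules of the two sides. This step's reaction energy reads -67.3 kcal/mol at B3LYP/def2-SVP and -77.9 kcal/mol at B3LYP-D3(BJ)/def2-SVP: the reaction energy shifts by -10.6 kcal/mol. Over 396 counted steps of this class, the same change of level shifts the reaction energy by -8.8 kcal/mol in the median, by -10.6 kcal/mol to -7.0 kcal/mol in eight of ten; this step, one of those counted, lies at the lower end of that span. For a further step in this class, its reaction energy at B3LYP/def2-SVP less 8.8 kcal/mol stands for the one at B3LYP-D3(BJ)/def2-SVP; the margin is 1.8 kcal/mol, as far as that span reaches from the median; the margin is on the shift between the two levels alone, not on how accurate either level is. Applied to this step, the rule turns -67.3 kcal/mol into -76.1 kcal/mol (less 8.8 kcal/mol), where B3LYP-D3(BJ)/def2-SVP gives -77.9 kcal/mol, a gap of 1.8 kcal/mol, inside the margin. This step's reaction energy is better taken from ωB97M-V/def2-TZVP, which on the same geometries gives -86.1 kcal/mol.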